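A: Start at the reactant end of the path, where every bond stands as drawn. The reaction is `CCC[C:2]#[N+:5][N-:4][CH:6]=[CH2:8]>>CCC[C:2]1=[N:5][N:4]=[CH:6][CH2:8]1`.

B: Read me the left side, atom by atom.

A: A propyl chain stands on C2, and C2 is triple-bonded to N5. N5 carries a formal positive charge, N4 a formal negative charge, and N4 bears the vinyl group made of C6 and C8.

B: And the right side?

A: A neutral five-membered ring of C2, N5, N4, C6 and C8, with the propyl chain on C2 and C8 as a methylene group.

B: Which carbon is bonded to C2 on the right and has no such bond on the left?

A: C8, the terminal carbon of the vinyl group. The chain C2, N5, N4, C6, C8 counts five atoms, so joining its two ends gives a ring of five.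

B: What else differs between the two drawings?

A: One bond forms, C2-C8, and it closes the ring. C6-C8 drops to a single bond and N4-C6 rises to a double bond. C2-N5 is drawn triple on the left and double on the right.

B: What name does the step carry?

A: The step drawn here, read from left to right, is a 1,5-electrocyclisation of an N-vinyl nitrile imine.

B: Which conventions do we use once numbers come in?

A: What follows is electronic energy at B3LYP-D3(BJ)/def2-SVP in the gas phase wherever nothing else is named, with each barrier counted from the minimum at the reactant end of the path. Charges are IAO charges and bond orders are Wiberg bond orders in the IAO basis.

B: Then the first thing to locate. Where does the transition state lie?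

A: The transition state lies at 29% of the stretch of the path in which the bonds change. Now look at C2-C8 at that spot: 29% into the stretch of the path in which the bonds change, the electronic energy at B3LYP-D3(BJ)/def2-SVP in the gas phase stands at 17.6 kcal/mol above the minimum at the reactant end of the path; C2-C8 is 2.40 Å long (bond order 0.33).

B: How high is the barrier there?

A: The calculation gives a barrier in electronic energy above the minimum at the reactant end of the path at B3LYP-D3(BJ)/def2-SVP in the gas phase that comes to 17.6 kcal/mol. Beside it stands a barrier in electronic energy above the minimum at the reactant end of the path at ωB97M-V/def2-TZVP//B3LYP-D3(BJ)/def2-SVP in the gas phase that comes to 14.1 kcal/mol. The path has a single stage.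

B: How far has the bond change come at the transition state?

A: Judged by how far the bond change has come at the transition state, 26% (under 40% early, over 60% late), the transition state is early; the per cent of the stretch says where it lies on the way, which is another measure.

B: At which point of the stretch is C2-C8 half changed?

A: C2-C8 is half changed at 48% of the stretch of the path in which the bonds change.

B: And further on, what do C2-C8 and the energy look like?

A: 77% into the stretch of the path in which the bonds change, the electronic energy at B3LYP-D3(BJ)/def2-SVP in the gas phase stands at 7.5 kcal/mol below the minimum at the reactant end of the path; C2-C8 is 1.89 Å long (bond order 0.84). At 77% of that stretch the path is not yet at its end: the energy there lies 30.0 kcal/mol above the minimum at the product end of the path. The step has a reaction energy of -37.5 kcal/mol in electronic energy between the minima at the two ends of the path at B3LYP-D3(BJ)/def2-SVP in the gas phase. This step's reaction energy is better taken from ωB97M-V/def2-TZVP, which on the same geometries gives -48.6 kcal/mol.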